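A: Take the step as drawn: `C(c1ccc(-[c:2]2[n:11][n:4][c:7](C)[n:9][n:3]2)cc1)(=O)Nc1n(-c2ccc(cc2)Cl)/c(sn1)=N/[H].[CH2:6]=[CH:8]OC>>c1(-n2c(NC(=O)c3ccc([C@:2]45[CH2:6][C@H:8](OC)[C@@:7]([N:4]=[N:11]5)([N:9]=[N:3]4)C)cc3)ns/c2=N\[H])ccc(cc1)Cl`

B: What can be read off the two sides before any reasoning about energy?

A: On the left, the substrate has a ring with C2, N3, N9, C7, N4 and N11 as its members. C2 carries the aryl ring, and C7 carries the methyl group. In the methyl vinyl ether, C8 carries the methoxy group, and C6 is the methylene end of the double bond. On the right, C2-C6 and C7-C8 are new bonds, and C6-C8 falls to a single bond. N9-N3 and N11-N4 rise to double bonds, while N3-C2, C2-N11, C7-N9 and C7-N4 drop to single bonds.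

B: So what is the step called?

A: This is a cycloaddition of an alkene to a tetrazine, as far as the bicycle that still holds nitrogen.

B: Suppose someone had only the drawing. Where would that person begin?

A: The forecaster was shown the drawings, the bonds that change, the method and what was asked, and no number. The forecaster reasoned that the alkoxy group would make C6 the nucleophilic end of the alkene. It reasoned that the aryl group would make C2 somewhat more electrophilic than C7. The forecaster concluded that C6 should attack C2.

B: And the other new bond?

A: The forecaster expected C2-C6 to be clearly shorter than C7-C8 at the saddle point. The forecaster thought the oxygen-bearing C8 would have difficulty approaching the methyl-bearing C7. It expected the oxygen lone pair to stabilise positive charge on C8.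

B: What reasoning would bear on the barrier?

A: The forecaster reasoned from the parent tetrazine with simple alkenes. The forecaster argued that the alkoxy group would lower the barrier through better orbital overlap and charge transfer. It thought the methyl group on C7 would raise the barrier slightly. It expected the aryl group to lose some conjugation at C2, and it thought dispersion between the partners would lower the electronic energy.

B: Now the calculation. What stands behind its numbers?

A: The source of geometries and energies is a neural network potential, OrbMol v2. The potential was built to copy ωB97M-V/def2-TZVPD. Geometries and energies both carry a correction from a small network trained on like steps at the potential's target DFT level. Barriers are counted from the separated molecules, as gas-phase electronic energy.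

B: How high does the barrier lie?

A: The computation finds an activation barrier of 15.5 kcal/mol. The blind forecast of 11.0 kcal/mol for the barrier came out 4.5 kcal/mol too low. One initial conformer underlies the barrier.

B: And the two sides of the step?

A: Between them lies a -16.9 kcal/mol reaction energy, between the separate, relaxed molecules of both sides.

B: What do the bonds of the ring look like at the transition state?

A: Wiberg bond orders and charges are those of GFN2-xTB. Around C2 the saddle point has an N3-C2 bond order of 1.19 at the transition state and a C2-N11 bond order of 1.18. Around C7 it has a C7-N9 bond order of 1.24 and a C7-N4 bond order of 1.24. The nitrogen pairs show an N9-N3 bond order of 1.54 and an N11-N4 bond order of 1.56.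

B: And the bonds of the two carbons from the ether?

A: The old double bond shows a C6-C8 bond order of 1.43. The new bonds show a C2-C6 bond order of 0.40 and a C7-C8 bond order of 0.25.

B: Then the distances, beginning with the bond at C2.

A: The product has a C2-C6 distance of 1.55 Å in the path's last minimum, and the computed saddle point has a C2-C6 distance of 2.00 Å at the saddle point. The guess of 2.05 Å for C2-C6 was 0.05 Å too long.

B: And the bond at C7?

A: The product has C7-C8 of length 1.56 Å at the path's product end, and the saddle point has C7-C8 of length 2.21 Å in the transition state. The forecast of 2.45 Å for C7-C8 turned out 0.24 Å too long.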